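Start with what you can read straight off the drawing: `CC[N-:8]/[N+:1](C)=[N:3]/C.C[CH:5]=[CH2:7]>>CC[N:8]1[N:1](C)[N:3](C)[CH2:7][C@@H:5]1C`. You have a chain of three nitrogens, N8, N1 and N3. N8 carries the formal negative charge and the ethyl group, N1 carries the formal positive charge and a methyl, and N3 carries a methyl too. Propene brings C5, which bears its methyl, and the methylene end C7. Swap the ethyl group on N8 for a trifluoroacetyl group and you have the other dipole, `C/[N:3]=[N+:1](\C)[N-:8]C(=O)C(F)(F)F`, meeting the same propene. Where does the change sit? It sits directly on an atom that gains a bond. N3-C7 and N8-C5 form, so a ring of five atoms closes. C7-C5 and N3-N1 each drop to a single bond.

What would you forecast from these drawings alone? The forecaster reasoned that the dipole had to give electron density to propene. It expected the ethyl group to leave N8 strongly nucleophilic. It thought the trifluoroacetyl group would draw the charge on N8 into the carbonyl and weaken both forming bonds. It expected the separated dipole to be stabilised as well. It concluded that the ethyl member would have the lower barrier and guessed a size for the gap.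

Here the level is ωB97M-V/def2-TZVP//B3LYP-D3(BJ)/def2-SVP in the gas phase, energies are told in electronic energy and a barrier is measured from the separated molecules, save where something else is named. The blind forecast that the ethyl member would have the lower barrier does not hold: the barrier in electronic energy above the separated molecules at ωB97M-V/def2-TZVP//B3LYP-D3(BJ)/def2-SVP in the gas phase for the ethyl member, 20.0 kcal/mol, is higher than that for the trifluoroacetyl member, 12.1 kcal/mol. On the size of the gap, the blind forecast of 4.0 kcal/mol for the gap by which the ethyl member would lie below the other, both barriers taken in electronic energy above the separated molecules at ωB97M-V/def2-TZVP//B3LYP-D3(BJ)/def2-SVP in the gas phase, came out 11.9 kcal/mol too large. Going from the trifluoroacetyl group to the ethyl group on N8, the barrier in electronic energy above the separated molecules at ωB97M-V/def2-TZVP//B3LYP-D3(BJ)/def2-SVP in the gas phase of the ethyl member lies 7.9 kcal/mol above that of the trifluoroacetyl member. For a second view of the two barriers, the barrier in electronic energy above the separated molecules at B3LYP-D3(BJ)/def2-SVP in the gas phase for the ethyl member, 15.1 kcal/mol, is higher than that for the trifluoroacetyl member, 5.0 kcal/mol.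

Now look at each transition state. Charges are IAO charges and bond orders are Wiberg bond orders in the IAO basis, at B3LYP-D3(BJ)/def2-SVP. Which bond do you ask about first? The group stands on N8. The bond to look at is the one forming there. The share of its change in bond order that N8-C5 has made at the transition state of the ethyl member, 41%, is larger than that at the transition state of the trifluoroacetyl member, 35%. For the other forming bond and for two of the atoms, the two members are about the same in the share of its change in bond order that N3-C7 has made, the charge on N8 and the charge on C7, all at the transition state. Within the ethyl member, N3-C7 and N8-C5 are about equally far along at the transition state of the ethyl member.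

Where does each step end? The reaction energy in electronic energy between the separate, relaxed molecules of the two sides at ωB97M-V/def2-TZVP//B3LYP-D3(BJ)/def2-SVP in the gas phase for the trifluoroacetyl member, -50.6 kcal/mol, is lower than that for the ethyl member, -36.7 kcal/mol.

Now go back to the transition states and read the remaining atoms. What sits on C5, the carbon that meets N8? The charge on C5 at the transition state of the ethyl member, -0.12 e, is more negative than that at the transition state of the trifluoroacetyl member, -0.08 e. And what sits on N3, at the other end of the chain? The charge on N3 at the transition state of the ethyl member, -0.24 e, is more negative than that at the transition state of the trifluoroacetyl member, -0.19 e.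

Does the charge on N3 at the transition state go along with the barrier here?

In this pair the lower barrier in electronic energy above the separated molecules at ωB97M-V/def2-TZVP//B3LYP-D3(BJ)/def2-SVP in the gas phase goes with the less negative charge on N3 at the transition state.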